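A: For `CC(C)(C)[C:2]1=[C:3](C)[CH2:7]S[CH2:9]1>>CC(C)(C)[c:2]1[c:3](C)[cH:7]s[cH:9]1.[H][H]`, how high is the barrier, and how much does that number depend on the level of theory?

B: Start with the bonds that have to be made and broken. H9-H7 forms, H9-C9 breaks and C7-H7 breaks, so two carbon-hydrogen bonds are lost and one new bond joins the two hydrogens. Now look at the ring around them. C7 and C9 are the two ring carbons bonded to sulfur, C9 is also bonded to C2, which bears the tert-butyl group, and C7 is also bonded to C3, which bears the methyl group. In the reactant, C2-C3 is drawn as the double bond. In the product, C9-C2 and C3-C7 gain double-bond character and C2-C3 drops to a single bond.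

As drawn, from left to right, this step is a loss of dihydrogen from a five-membered ring (a 1,4-elimination across the ring).

The saddle point and the minima on both sides were optimised at B3LYP-D3(BJ)/def2-SVP, in gas phase, and every other level you will meet here is a single point on those structures. That leaves three open questions. How high is the saddle point above the reactant? What separates the two sides of the step? How large is the shift at each other level?

Unless something else is named, barriers are counted from the reactant at its lowest located minimum and given in electronic energy, in the gas phase, at B3LYP-D3(BJ)/def2-SVP. On the optimised structures, the calculation gives a barrier that comes to 58.4 kcal/mol above the reactant at its lowest located minimum, in electronic energy at B3LYP-D3(BJ)/def2-SVP in the gas phase. For the whole step there is a reaction energy that comes to 14.1 kcal/mol between the separate, relaxed molecules of the two sides, in electronic energy at B3LYP-D3(BJ)/def2-SVP in the gas phase.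

Now keep those structures and ask what B3LYP-D3(BJ)/6-31G(d) gives, with its other basis set. The single points yield a barrier that comes to 62.2 kcal/mol above the reactant at its lowest located minimum, in electronic energy at B3LYP-D3(BJ)/6-31G(d)//B3LYP-D3(BJ)/def2-SVP in the gas phase. Across the step they yield a reaction energy that comes to 16.2 kcal/mol between the separate, relaxed molecules of the two sides, in electronic energy at B3LYP-D3(BJ)/6-31G(d)//B3LYP-D3(BJ)/def2-SVP in the gas phase. Going from B3LYP-D3(BJ)/def2-SVP to B3LYP-D3(BJ)/6-31G(d)//B3LYP-D3(BJ)/def2-SVP, in electronic energy in the gas phase, raises the barrier, counted from the reactant at its lowest located minimum, by 3.8 kcal/mol.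

What about M06-2X/6-31G(d), a different name altogether? Its single points come to a barrier that comes to 65.6 kcal/mol above the reactant at its lowest located minimum, in electronic energy at M06-2X/6-31G(d)//B3LYP-D3(BJ)/def2-SVP in the gas phase. The two sides stand at a reaction energy that comes to 17.8 kcal/mol between the separate, relaxed molecules of the two sides, in electronic energy at M06-2X/6-31G(d)//B3LYP-D3(BJ)/def2-SVP in the gas phase. Going from B3LYP-D3(BJ)/def2-SVP to M06-2X/6-31G(d)//B3LYP-D3(BJ)/def2-SVP, in electronic energy in the gas phase, raises the barrier, counted from the reactant at its lowest located minimum, by 7.2 kcal/mol.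

And its partner with the other basis set, M06-2X/6-311+G(d,p)? Here the step has a barrier that comes to 63.7 kcal/mol above the reactant at its lowest located minimum, in electronic energy at M06-2X/6-311+G(d,p)//B3LYP-D3(BJ)/def2-SVP in the gas phase. Alongside it stands a reaction energy that comes to 15.6 kcal/mol between the separate, relaxed molecules of the two sides, in electronic energy at M06-2X/6-311+G(d,p)//B3LYP-D3(BJ)/def2-SVP in the gas phase. Going from B3LYP-D3(BJ)/def2-SVP to M06-2X/6-311+G(d,p)//B3LYP-D3(BJ)/def2-SVP, in electronic energy in the gas phase, raises the barrier, counted from the reactant at its lowest located minimum, by 5.3 kcal/mol.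

Next take ωB97X-D/def2-SVP. The step now shows a barrier that comes to 63.6 kcal/mol above the reactant at its lowest located minimum, in electronic energy at ωB97X-D/def2-SVP//B3LYP-D3(BJ)/def2-SVP in the gas phase. With it comes a reaction energy that comes to 17.7 kcal/mol between the separate, relaxed molecules of the two sides, in electronic energy at ωB97X-D/def2-SVP//B3LYP-D3(BJ)/def2-SVP in the gas phase. Going from B3LYP-D3(BJ)/def2-SVP to ωB97X-D/def2-SVP//B3LYP-D3(BJ)/def2-SVP, in electronic energy in the gas phase, raises the barrier, counted from the reactant at its lowest located minimum, by 5.2 kcal/mol.

That leaves PBE0-D3(BJ)/def2-TZVP. The same saddle point and minima give a barrier that comes to 57.6 kcal/mol above the reactant at its lowest located minimum, in electronic energy at PBE0-D3(BJ)/def2-TZVP//B3LYP-D3(BJ)/def2-SVP in the gas phase. For the two sides we have a reaction energy that comes to 14.8 kcal/mol between the separate, relaxed molecules of the two sides, in electronic energy at PBE0-D3(BJ)/def2-TZVP//B3LYP-D3(BJ)/def2-SVP in the gas phase. Going from B3LYP-D3(BJ)/def2-SVP to PBE0-D3(BJ)/def2-TZVP//B3LYP-D3(BJ)/def2-SVP, in electronic energy in the gas phase, moves the barrier, counted from the reactant at its lowest located minimum, by 0.8 kcal/mol: the two values count as about the same.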